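`CCC[CH2:5][OH:1]` carries a propyl chain, O1 and H5 on C5, and H1 sits on O1. `CC[C:8](C(F)F)=[O:7]` carries an ethyl group and a difluoromethyl group on C8, and O7 is double-bonded to C8. Drawn as a whole, the step runs `CCC[CH2:5][OH:1].CC[C:8](C(F)F)=[O:7]>>CCC[CH:5]=[O:1].CC[C@H:8](C(F)F)[OH:7]`. The step drawn here, read from left to right, is an uncatalysed transfer of two hydrogens from an alcohol to a carbonyl group.

Read the drawing again, and only the drawing. Two hydrogens move between the partners: H5 passes from C5 to C8, and H1 passes from O1 to O7. H5-C8 and H1-O7 form, and H5-C5 and O1-H1 break. C5-O1 rises to a double bond, and C8-O7 drops to a single bond. C5 keeps its propyl chain, and C8 keeps its ethyl and difluoromethyl groups.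

The forecaster reasoned that the carbonyl group would get no help from any metal or acid. The forecaster thought the difluoromethyl group on C8 would trim the barrier a little. It expected hydride density flowing toward C8 to give O7 negative character and to draw H1 over. The forecaster guessed that H1-O7 would change before O1-H1. It reasoned that a step close to thermoneutral should have a central transition state. It concluded that the path would run in one stage since H1 could not finish its move until H5 had moved.

Now the atoms themselves. Here the level is B3LYP-D3(BJ)/def2-SVP in the gas phase, energies are told in electronic energy and a barrier is measured from the complex of the two partners, save where something else is named. The bond orders are of Wiberg's kind, in the IAO basis.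

Take H5 and H1: how far does each stand from its new partner? 5% into the stretch of the path in which the bonds change, the electronic energy at B3LYP-D3(BJ)/def2-SVP in the gas phase stands at 12.5 kcal/mol above the complex of the two partners; H5-C8 is 1.87 Å long (bond order 0.06), H1-O7 is 1.67 Å long (0.10), H5-C5 is 1.11 Å long (0.88), O1-H1 is 0.98 Å long (0.77).

Is H5 ever shared between C5 and C8, and H1 between O1 and O7? 53% into that stretch the energy stands at 29.1 kcal/mol; H5-C8 is 1.34 Å long (bond order 0.46), H1-O7 is 1.22 Å long (0.41), H5-C5 is 1.36 Å long (0.45), O1-H1 is 1.16 Å long (0.47).

The point at 53% of that stretch is not the path's end: its energy stands 31.4 kcal/mol above the minimum at the product end of the path. The calculation gives a reaction energy of -2.3 kcal/mol in electronic energy between the minima at the two ends of the path at B3LYP-D3(BJ)/def2-SVP in the gas phase.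

Where does the transition state lie? The blind forecast that the transition state would be central holds: judged by how far the bond changes have come at the transition state, 49% on average (under 40% early, over 60% late), the transition state is central; the per cent of the stretch says where it lies on the way, which is another measure.

Does any one of the four bonds lag there? H5-C8, H1-O7, H5-C5 and O1-H1 are about equally far along at the transition state.

Do H5-C5 and O1-H1, the two bonds that break, go one after the other? Along the path H5-C5 and O1-H1 change together.

And what of H1-O7 against O1-H1? The blind forecast that H1-O7 would change before O1-H1 along the path stays open: the calculation does not settle it.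

How many stages has the path? The forecast that the path would run in one stage holds: the path has a single stage.

How high is the barrier, then, and can a single figure be trusted? Energies from a second method offer a barrier that comes to 33.3 kcal/mol in electronic energy above the complex of the two partners at ωB97M-V/def2-TZVP//B3LYP-D3(BJ)/def2-SVP in the gas phase. The path's own energies come with a barrier that comes to 29.1 kcal/mol in electronic energy above the complex of the two partners at B3LYP-D3(BJ)/def2-SVP in the gas phase. The blind forecast of 38.0 kcal/mol for the barrier in electronic energy above the complex of the two partners at B3LYP-D3(BJ)/def2-SVP in the gas phase lies 8.9 kcal/mol over the calculated value.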